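`C/[CH:4]=[C:7](/C)[CH:5]=[C:8](O)O`

As drawn, C8 carries two hydroxyl groups, C4 and C7 each carry a methyl group, and C5, with one hydrogen, stands between C7 and C8: `C/[CH:4]=[C:7](/C)[CH:5]=[C:8](O)O>>C[CH:4]1[C:8](O)(O)[CH:5]=[C:7]1C`. In this step a carbon-carbon bond forms, a carbon-carbon single bond becomes a double bond and two carbon-carbon double bonds become single bonds; the steps of its class, steps that start from one molecule, taken from a public data set and computed anew, all share this pattern of bonds between the same elements. The class takes in which changing bonds share an atom and leaves out all else in a structure; in size the members go up to 10 non-hydrogen atoms. The starting material `C/[CH:4]=[C:7](/C)[CH:5]=[C:8](O)O` is an open-chain conjugated diene, with one carbon-carbon double bond between C4 and C7 and another between C5 and C8, linked through the single bond C5-C7. The four carbons C4, C7, C5 and C8 make up the diene, with C4 and C8 at its two ends. C8 bears no hydrogen, and C4 bears one hydrogen beside its methyl group. The two ends of the diene join: C4-C8 forms. C5-C8 drops to a single bond, C4-C7 drops to a single bond, and C5-C7 rises to a double bond. The product `C[C:7]1=[CH:5][C:8](O)(O)[CH:4]1C` is a cyclobutene, a four-membered carbon ring with its one double bond between C5 and C7. In it, C8 is a saturated ring carbon with both hydroxyl groups, and C4 is a saturated ring carbon with a hydrogen and a methyl group. Both barriers are electronic energies in the gas phase, counted from the minimum at the reactant end of the path, on geometries from B3LYP-D3(BJ)/def2-SVP. Between M06-2X/def2-TZVP and ωB97M-V/def2-TZVP this step's barrier moves by -2.0 kcal/mol: from 51.7 kcal/mol to 49.7 kcal/mol. Among the 388 steps of its class computed alike the median move is -1.5 kcal/mol; between -1.9 kcal/mol and -1.1 kcal/mol lie eight of ten: this step lies under the lower end of that span. For a next step of this class computed alike, add the class's median to its barrier at M06-2X/def2-TZVP and allow 0.4 kcal/mol either way for the barrier at ωB97M-V/def2-TZVP: the sum lay that near in eight of ten or more of the steps counted. With nothing added this step's barrier at M06-2X/def2-TZVP lies 2.0 kcal/mol from the one at ωB97M-V/def2-TZVP; the class's median brings it to 50.2 kcal/mol, which is 0.5 kcal/mol off: outside the allowance. The 388 steps counted include this step.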